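`C[C:3]#[N+:1][O-:6].COB(OC)[C:4]#[CH:2]>>COB(OC)[c:4]1[o:6][n:1][c:3](C)[cH:2]1`

`Br[C:3]#[N+:1][O-:6].COB(OC)[C:4]#[CH:2]>>COB(OC)[c:4]1[o:6][n:1][c:3](Br)[cH:2]1`

The pair shown is made of two reactions of a single class: each time, from left to right as drawn, a 1,3-dipolar cycloaddition of a nitrile oxide to an alkyne.

The single change between the two reactions is the group on C3: the methyl member carries a methyl group there, the bromo member a bromine atom. On the left-hand side of each reaction stand two separate molecules. One is the nitrile oxide, in which C3 is triply bonded to N1, N1 is bonded to O6, and N1 and O6 carry opposite formal charges. The other is the alkyne, in which C4 is triply bonded to C2; C2 bears a hydrogen, and C4 bears a boron atom with two methoxy groups. On the right-hand side of each reaction stands one molecule, built on a five-membered ring of O6, N1, C3, C2 and C4. That side has two bonds the left-hand side has not: C3-C2 and O6-C4. None of the connections between atoms is gone, but C3-N1 and C2-C4, triple on the left-hand side, are ring bonds on the right-hand side, where N1 and O6 carry no formal charge. The changed group therefore sits directly on an atom whose bonds change: on the left-hand side on the triply bonded C3, on the right-hand side on the ring atom C3, next to N1 and C2.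

Two reaction energies within 1.0 kcal/mol of each other are too close to call; otherwise the more negative one is named as the lower; the same structures, optimised at B3LYP-D3(BJ)/def2-SVP, are used for both kinds of energy, and the harmonic frequencies come from that level; one definition serves both members: right-hand side less left-hand side, taken between the separate, relaxed molecules of the two sides; only the kind of energy changes; level and medium stay B3LYP-D3(BJ)/def2-SVP and the gas phase; free energy is meant at 298.15 K, with each molecule as an ideal gas at 1 atm; where two molecules become one, the free motion of two is traded for vibration in one, and the entropy so lost puts the reaction energy in free energy above the electronic one.

Taken in electronic energy, the reaction energy is -78.1 kcal/mol in the methyl member's case and -85.6 kcal/mol in the bromo member's: the bromo member is lower in reaction energy by 7.5 kcal/mol.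

In free energy, -60.7 kcal/mol is computed as the reaction energy of the methyl member, -67.8 kcal/mol as that of the bromo member; the difference comes to 7.1 kcal/mol, and the lower value belongs to the bromo member.

Run the bromo member's reaction forwards and the methyl member's backwards, on paper: the energy of that exchange is the bromo member's reaction energy less the methyl member's.

The methyl member's reaction energy shifts by +17.4 kcal/mol between electronic energy and free energy; the bromo member's shifts by +17.8 kcal/mol; the difference reads -7.5 kcal/mol in electronic energy and -7.1 kcal/mol in free energy and so changes by 0.4 kcal/mol.

For 245 counted pairs from 172 reactions of the class, a reaction energy shifts by 17.8 kcal/mol in the median, a difference by 0.7 kcal/mol (sizes only); eight in ten differences change by 1.3 kcal/mol at most; a lower member is named in electronic energy in 156 pairs; in free energy that member stays lower in 143, gives way in none, and the call is too close in 13; this pair is one of the pairs counted for the class.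

If a pair is a new one of this class, the difference in electronic energy serves as the estimate in free energy, to within 1.3 kcal/mol eight times out of ten; the lower member stays the lower in 143 of 156 pairs that can be ranked; for a single reaction energy the median shift is 17.8 kcal/mol: at least twice a difference's 0.7 kcal/mol; the accuracy of the harmonic treatment is not what these counts test.

This pair's own difference changes by 0.4 kcal/mol between the two settings, within the rule's 1.3 kcal/mol; and the bromo member keeps the lower reaction energy from electronic energy to free energy.

How often such an estimate holds was counted on some computed cases of the class; for further cases it may hold less often.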